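Two bonds have to be made in `C/[N:6]=[N+:2](\C)[N-:9]c1ccc(Br)cc1.Br[C:7]#[CH:3]>>C[N:6]1[N:2](C)[N:9](c2ccc(Br)cc2)[C:7](Br)=[CH:3]1`: N6-C3 forms between one end of a chain of three nitrogens and the hydrogen-bearing carbon of a triple bond, and N9-C7 forms between the other end of that chain and the bromine-bearing carbon. No bond is drawn as breaking. The nitrogen chain is neutral overall and carries separated formal charges: plus on its middle atom N2, minus on its end atom N9. N6 bears a methyl group, and N2 bears a second methyl group. N9 bears a phenyl ring with a bromine atom para to N9. The partner is bromoacetylene, a two-carbon molecule in which C7 bears bromine and C3 bears hydrogen. In the same step, N6-N2 drops to a single bond and C3-C7 drops to a double bond. The product carries no formal charges and has a new ring of five atoms, in which all three nitrogens have three single bonds and the one double bond lies between the two carbons. Its bromine-bearing carbon lies next to the nitrogen with the aryl ring, and its hydrogen-bearing carbon next to a nitrogen with a methyl group.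

We have computed 47 reactions of this reaction's class ourselves and counted them into a card (the numbers of one class's reactions, counted together); as drawn, each of them is a 1,3-dipolar cycloaddition of an azimine to an alkyne; all of them pair an azimine that bears methyl groups on its middle nitrogen and one end nitrogen and a group on the other, with a terminal alkyne; of each the card counts the path that bonds the substituted carbon of the alkyne to the end nitrogen of the dipole that bears no methyl group; in all they have 15 to 19 non-hydrogen atoms. The level is ωB97M-V/def2-TZVP//B3LYP-D3(BJ)/def2-SVP in the gas phase, the energies are electronic, and a barrier counts from the separated molecules. Eight of ten barriers of the card lie between 11.3 kcal/mol and 17.7 kcal/mol; the median is 15.1 kcal/mol. The card's test on itself: each member is left out in turn and given the median of the others; the mean absolute error is 2.4 kcal/mol, and 51% of the estimates lie within two kcal/mol. For this reaction, left out of the count, the card says 15.0 kcal/mol. Computed, this reaction's barrier comes to 15.2 kcal/mol. Against the card's middle eight tenths this barrier lies inside the span. At 0.2 kcal/mol too low, the estimate's miss is smaller than the card's mean error of 2.4 kcal/mol. At the saddle point, N6-C3 measures 1.96 Å to 2.06 Å in eight of ten of the card's reactions, 2.01 Å by the card's estimate and 2.03 Å in the calculation; N9-C7 measures 2.24 Å to 2.46 Å in eight of ten of the card's reactions, 2.33 Å by the card's estimate and 2.34 Å in the calculation. Which of the two forming bonds is the longer, the estimate has right: N9-C7.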